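`C[C:3]#[N+:6][O-:7].COc1ccc(C[C:4]#[CH:9])cc1`

Which molecules meet in this step, which bonds change between which labelled atoms, and where does the step stand in its class? A methyl group sits on C3 of `C[C:3]#[N+:6][O-:7]`, whose other neighbour is N6, and N6 in turn carries O7. In `COc1ccc(C[C:4]#[CH:9])cc1`, a methylene group sits on C4 and links it to a benzene ring with a methoxy group in the para position, while C9 at the other end of the alkyne carries one hydrogen. The product of the two molecules is `COc1ccc(C[c:4]2[c:3](C)[n:6][o:7][cH:9]2)cc1`. The step drawn here, read from left to right, is a 1,3-dipolar cycloaddition of a nitrile oxide to an alkyne.

The nitrile oxide is the molecule with the formal charges, plus on N6 and minus on O7, and C3-N6 is drawn as a triple bond in it. The alkyne is uncharged, and C4-C9 is its triple bond. The product carries no formal charge. Two new bonds stand in it: C3-C4 forms between the carbon with the methyl group and the carbon with the methylene group, and O7-C9 forms between the oxygen and the carbon with the hydrogen. The product has a five-membered ring that runs C3, N6, O7, C9, C4 and back to C3. No atom leaves either molecule, and no bond is drawn as broken outright. C3-N6 stands as a double bond in the ring, and C4-C9 does as well. The methylene carbon joins the new ring to the benzene ring.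

The comparison is of electronic energies in the gas phase; one set of geometries, optimised at B3LYP-D3(BJ)/def2-SVP, serves both levels; a reaction energy is the difference between the separate, relaxed molecules of the two sides. For this step the calculation gives a reaction energy of -73.9 kcal/mol at B3LYP/def2-SVP and of -81.1 kcal/mol at B3LYP-D3(BJ)/def2-SVP; that is a shift of -7.2 kcal/mol. For this class (231 counted steps), the shift has its median at -7.0 kcal/mol; -8.5 kcal/mol to -5.4 kcal/mol holds eight of ten; this step is among those counted and lies inside that span. On a further step of the class, the class's rule gives its reaction energy at B3LYP-D3(BJ)/def2-SVP as the one at B3LYP/def2-SVP less 7.0 kcal/mol, usually to within 1.6 kcal/mol, that span's farthest reach from its median; the margin is on the shift between the two levels alone, not on how accurate either level is. Applied to this step, the rule turns -73.9 kcal/mol into -80.9 kcal/mol (less 7.0 kcal/mol), against -81.1 kcal/mol at B3LYP-D3(BJ)/def2-SVP, 0.2 kcal/mol away, inside the margin.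

How often such an estimate holds was counted on some computed cases of the class; for further cases it may hold less often.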